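Begin with the bonds you have to make and break in `[cH:1]1[cH:10][n:3][n:2][cH:9][n:4]1.CC(=O)OC[CH:7]=[C:8](C)C>>CC(=O)OC[C@H:7]1[C@H:9]2[N:2]=[N:3][C@H:10]([CH:1]=[N:4]2)[C:8]1(C)C`. Two bonds form, C10-C8 and C9-C7, and no bond of either molecule breaks outright. So what are the two molecules? `[cH:1]1[cH:10][n:3][n:2][cH:9][n:4]1` is a triazine, a six-membered ring of three carbons and three nitrogens, and going round it you meet C1, C10, N3, N2, C9 and N4. `CC(=O)OC[CH:7]=[C:8](C)C` is an acetate ester, and its alcohol part holds a carbon-carbon double bond, C8-C7. The step drawn here, read from left to right, is a Diels-Alder reaction of an azine with an alkene.

Which atoms of the ring take up the alkene? C10 and C9, which stand opposite each other across the ring. Each carries one hydrogen. C10 has N3 and C1 as its ring neighbours, and C9 sits between N2 and N4, so it has a ring nitrogen on either side. C1 also carries one hydrogen, and it gains no new bond to the alkene.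

Now look at the other partner. C7 carries one hydrogen and a methylene group, and that methylene carbon separates C7 from the oxygen of the ester group. C8 carries two methyl groups and no hydrogen. As drawn, the end with the two methyl groups goes to C10, and the end with the methylene group goes to C9.

What happens to the bonds in between? C8-C7 drops to a single bond. In the ring, N3-N2 rises to a double bond, and so does C1-N4. C10-N3, N2-C9, C1-C10 and C9-N4 each drop to a single bond.

Where does that leave you? The product is `CC(=O)OC[C@H:7]1[C@@H:9]2[N:4]=[CH:1][C@@H:10]([N:3]=[N:2]2)[C:8]1(C)C`, a bicyclic adduct. C9 and C10 are its bridgeheads, and three bridges of two atoms each link them: N2 and N3, N4 and C1, C7 and C8. C10 ends up bonded to one hydrogen, N3, C1 and C8. C9 ends up bonded to one hydrogen, N2, N4 and C7. C8 now carries four carbons: its two methyl groups, C7 and C10. Every atom of both molecules stays in this product.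

Counted from the complex of the two partners, the energies are electronic, at B3LYP-D3(BJ)/def2-SVP in the gas phase; how far a bond has come is measured by the share made of its change in Wiberg bond order from end to end of the path. The barrier comes to 26.6 kcal/mol, the reaction energy to -2.7 kcal/mol. The saddle point has C10-C8 at 2.20 Å (bond order 0.36) and C9-C7 at 2.09 Å (bond order 0.43). At the saddle point the two forming bonds have come 43% of their way on the mean; its class, 422 steps computed alike, has a median of 42%, with eight of ten from 39% to 45%: this step lies inside that span. Cut in two at their median reaction energy, -5.7 kcal/mol, these steps part so: the more downhill half has its saddle points at a median of 41%, the other half at 44%: in this class the bonds have come less far at the saddle points of the more downhill steps; this step is of the less downhill half. Its class beside two others computed alike, in the order of their median reaction energies; each gives that median and the median of how far the bonds have come at the saddle points: 61 steps of the kind a 1,3-dipolar cycloaddition of a nitrile sulfide to a nitrile: -51.8 kcal/mol, 19%; 246 steps of the kind a retro-Diels-Alder loss of carbon dioxide from the bicyclic adduct of a 2-pyrone and an alkene: -9.5 kcal/mol, 54%; this step's own class, 422 steps: -5.7 kcal/mol, 42%. Eight of ten or more of the steps of this step's class keep within 3 points of its median; allow for as much on a next step of the class; less far the more downhill that next step is. For steps of this kind the more reliable ωB97M-V/def2-TZVP puts the reaction energy about 6 kcal/mol lower than B3LYP-D3(BJ)/def2-SVP does, which would make it about -9 kcal/mol for this step. At ωB97M-V/def2-TZVP the median reaction energy for this step's class would be about -12 kcal/mol in place of -5.7 kcal/mol. At ωB97M-V/def2-TZVP the median reaction energy for the retro-Diels-Alder loss of carbon dioxide from the bicyclic adduct of a 2-pyrone and an alkene would be about -6 kcal/mol in place of -9.5 kcal/mol.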